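The molecule `CC[C@:2]1(c2ccco2)[CH2:9][C:6](=O)[O:8]1` is built on a four-membered lactone ring. C2 carries an ethyl group and a furan ring, attached at the furan carbon next to its oxygen, and C2 is also bonded to the ring oxygen O8 and to the methylene carbon C9. C9 sits between C2 and the carbonyl carbon C6, and C6 closes the ring through O8.

This ring can come apart in two ways, and each way cuts two ring bonds that lie opposite one another. Both ways yield two molecules, and both leave the ethyl group and the furan ring on C2. On the loss of a ketene path, C9-C2 and O8-C6 break: `CC[C@:2]1(c2ccco2)[CH2:9][C:6](=O)[O:8]1>>CC[C:2](c1ccco1)=[O:8].O=[C:6]=[CH2:9]`. Here C2-O8 rises to a double bond in the ketone, and C9-C6 rises to a double bond in the ketene. On the loss of carbon dioxide path, C9-C6 and C2-O8 break: `CC[C@@:2]1(c2ccco2)[CH2:9][C:6](=O)[O:8]1>>CC[C:2](c1ccco1)=[CH2:9].O=[C:6]=[O:8]`. Here C9-C2 rises to a double bond in the alkene, and O8-C6 rises to a double bond in carbon dioxide. The lactones drawn for the two paths are mirror images, and either enantiomer can take either path.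

The forecaster reasoned that C2-O8 would be the weakest link and would stretch most on the way to carbon dioxide. It reasoned that C2 would take up positive charge there while the departing carboxylate part would take negative charge. The ethyl group and above all the furan ring should ease that positive charge, and the forecaster thought that this would bring that barrier down. The forecaster argued that carbon dioxide and a conjugated alkene would make a very stable product pair. For the ketene route the forecaster expected none of this help. Breaking a carbon-carbon bond at a quaternary carbon should be harder, and a ketone plus a ketene should be a much less stable pair. The forecaster expected that the loss of carbon dioxide would have the lower barrier, and it guessed a definite figure for the gap between the two.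

What follows is electronic energy at ωB97M-V/def2-TZVP on geometries from B3LYP-D3(BJ)/def2-SVP in the gas phase wherever nothing else is named, with each barrier counted from the reactant at its lowest located minimum. On the two barriers, the blind forecast that the loss of carbon dioxide path would have the lower barrier holds: the barrier in electronic energy above the reactant at its lowest located minimum at ωB97M-V/def2-TZVP//B3LYP-D3(BJ)/def2-SVP in the gas phase on the loss of a ketene path, 53.0 kcal/mol, is higher than that on the loss of carbon dioxide path, 33.3 kcal/mol. The blind forecast of 12.0 kcal/mol for the gap by which the loss of carbon dioxide path would lie below the other, both barriers taken in electronic energy above the reactant at its lowest located minimum at ωB97M-V/def2-TZVP//B3LYP-D3(BJ)/def2-SVP in the gas phase, came out 7.7 kcal/mol too small.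

As a single gap, the barrier in electronic energy above the reactant at its lowest located minimum at ωB97M-V/def2-TZVP//B3LYP-D3(BJ)/def2-SVP in the gas phase of the loss of carbon dioxide path lies 19.7 kcal/mol below that of the loss of a ketene path. The loss of carbon dioxide path is favoured over the loss of a ketene path, of the paths computed. For the overall change, the reaction energy in electronic energy between the separate, relaxed molecules of the two sides at ωB97M-V/def2-TZVP//B3LYP-D3(BJ)/def2-SVP in the gas phase on the loss of a ketene path, 26.4 kcal/mol, is higher than that on the loss of carbon dioxide path, -8.8 kcal/mol.

Each path has two ring bonds to follow up to its transition state. Bond orders are Wiberg bond orders in the IAO basis and charges are IAO charges, at B3LYP-D3(BJ)/def2-SVP. In the calculation, C9-C2 stands at 70% of its change in bond order at the transition state of the loss of a ketene path, while O8-C6 stands at 35% of its change in bond order. C9-C2 is further along than O8-C6 at the transition state of the loss of a ketene path. Turning to carbon dioxide, C9-C6 stands at 27% of its change in bond order at the transition state of the loss of carbon dioxide path, while C2-O8 stands at 86% of its change in bond order. At the transition state of the loss of carbon dioxide path, C9-C6 is less advanced than C2-O8. The transition state is central in both paths.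

The charges on the four ring atoms come next. At the methylene carbon, the charge on C9 at the transition state of the loss of a ketene path, -0.45 e, is more negative than that at the transition state of the loss of carbon dioxide path, -0.36 e. At the carbon bearing the ethyl group and the furan ring, the charge on C2 at the transition state of the loss of a ketene path, 0.32 e, is more positive than that at the transition state of the loss of carbon dioxide path, 0.20 e. For the ring oxygen, the charge on O8 at the transition state of the loss of a ketene path, -0.38 e, is more positive than that at the transition state of the loss of carbon dioxide path, -0.56 e. For the carbonyl carbon, the charge on C6 at the transition state of the loss of a ketene path, 0.46 e, is more negative than that at the transition state of the loss of carbon dioxide path, 0.55 e.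

Does the charge on C6 at the transition state go along with the barrier in this pair?

In this pair the lower barrier in electronic energy above the reactant at its lowest located minimum at ωB97M-V/def2-TZVP//B3LYP-D3(BJ)/def2-SVP in the gas phase goes with the more positive charge on C6 at the transition state.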